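A: The forecaster could see the structures and the bonds that change, and it could see no number of the calculation. The step as drawn is `[C@@H]1(c2ccccc2)[N:6]([C@H](Cc2c1[nH]c1c2cc(cn1)C)C(=O)OC)CCC[CH2:1][Br:5]>>[CH2:1]1CCC[N+:6]21[C@H](Cc1c([C@@H]2c2ccccc2)[nH]c2ncc(C)cc12)C(=O)OC.[Br-:5]`.

B: What kind of step is that?

A: What happens here is a displacement of bromide by an amine of the same chain, which closes a ring.

B: Read the structures for me.

A: The chain on the ring nitrogen N6 ends in C1, which bears Br5. N6-C1 forms and C1-Br5 breaks. The product holds a new five-membered ring and a cationic nitrogen shared by two rings, next to a bromide ion.

B: What did the forecaster make of the cost?

A: It reasoned that a neutral molecule turning into separated opposite charges in the gas phase should give a costly transition state. The forecaster expected the departing bromide to be bound by the attraction of the emerging cation alone. It concluded that the carbon-bromine bond would have to stretch strongly before the energy turned over.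

B: Did it see anything that should help?

A: The forecaster argued that the tether should help by holding the nucleophile near the carbon. It expected the primary carbon C1 to help too. The forecaster judged N6 less favourable, and it expected the neighbouring carbons bearing the phenyl and ester groups to raise the barrier.

B: And the bonds at the transition state?

A: The forecaster expected N6-C1 to be fairly advanced there and to stay clearly longer than in the product.

B: Now the calculation.

A: The origin of structures and energies is OrbMol v2, which is a neural network potential. Gas-phase electronic energy is meant, measured from the minimum at the start of the path. The climb comes out as a barrier of 27.8 kcal/mol. The blind forecast of 24.0 kcal/mol for the barrier came out 3.8 kcal/mol too low. The barrier rests on one initial conformer.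

B: And the two ends compared?

A: The calculation arrives at a reaction energy that comes to 6.9 kcal/mol between the two end minima, where the products remain together as an ion pair.

B: How far have the two bonds come at the transition state?

A: Bond orders are Wiberg values, taken from GFN2-xTB. The saddle point shows a bond order of 0.38 for N6-C1 at the transition state and a bond order of 0.49 for C1-Br5.

B: Give me the forming bond in lengths.

A: The product has N6-C1 of length 1.53 Å at the path's product end, and the computed saddle point has an N6-C1 separation of 1.97 Å in the transition structure. The forecast of 2.05 Å for N6-C1 was 0.08 Å too long.

B: And the breaking bond?

A: The reactant has a C1-Br5 distance of 1.95 Å at the path's start, and the saddle point has C1-Br5 measuring 2.58 Å at the saddle point. The guess of 2.60 Å for C1-Br5 lay 0.02 Å too long. The potential mimics ωB97M-V/def2-TZVPD. The reaction energy is uphill only because nothing solvates the ions in the gas phase: in a polar solvent such a ring closure runs downhill, to the ammonium salt.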